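`CC(=O)/[CH:3]=[N+:4](/C)[O-:7].CCCC[C:2]#[CH:1]`

Structures first. C3 carries an acetyl group and a hydrogen and is double-bonded to N4. N4 carries a methyl group and O7, with the positive charge on N4 and the negative charge on O7. On the other partner, C2 carries a butyl chain and C1 carries hydrogen. As drawn: `CC(=O)/[CH:3]=[N+:4](/C)[O-:7].CCCC[C:2]#[CH:1]>>CCCC[C:2]1=[CH:1][O:7][N:4](C)[C@@H:3]1C(C)=O`. As drawn, from left to right, this step is a 1,3-dipolar cycloaddition of a nitrone to an alkyne. Two bonds form, C3-C2 and O7-C1. C3-N4 drops to a single bond, and C2-C1 stands as a double bond in the ring of `CCCCC1=CON(C)[C@@H]1C(C)=O`. The transition state is the one with the acetyl carbonyl s-trans to the C3-N4 double bond, and with the reacting atoms in a ring of five.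

The forecaster reasoned that an acetyl-bearing nitrone and an unactivated alkyne would be a moderate match. It expected the alkyne to pay for bending out of its linear shape. It thought the butyl chain on C2 would add some cost at the new C3-C2 bond. The forecaster concluded that the barrier should sit somewhat above that of a simple alkene partner. The forecaster reasoned that trading two pi bonds for two new sigma bonds would pay strongly. It expected the lost conjugation of the acetyl group and the new ring to take back some of that gain. It judged that the reaction would be clearly exothermic in electronic energy.

Now the barrier. What follows is electronic energy at ωB97M-V/def2-TZVP on geometries from B3LYP-D3(BJ)/def2-SVP in the gas phase, with each barrier counted from the separated molecules, wherever nothing else is named. The calculation gives a barrier of 12.3 kcal/mol in electronic energy above the separated molecules at ωB97M-V/def2-TZVP//B3LYP-D3(BJ)/def2-SVP in the gas phase. The blind forecast of 17.5 kcal/mol for the barrier in electronic energy above the separated molecules at ωB97M-V/def2-TZVP//B3LYP-D3(BJ)/def2-SVP in the gas phase was 5.2 kcal/mol too high.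

Next, the kinds of energy, one at a time. Zero-point energy brings a barrier of 13.5 kcal/mol in electronic energy with zero-point energy above the separated molecules at ωB97M-V/def2-TZVP//B3LYP-D3(BJ)/def2-SVP in the gas phase. Enthalpy comes next, with a barrier of 12.9 kcal/mol in enthalpy above the separated molecules at ωB97M-V/def2-TZVP//B3LYP-D3(BJ)/def2-SVP in the gas phase. The harmonic free energy stands at a barrier of 27.0 kcal/mol in free energy (harmonic, 1 atm) above the separated molecules at ωB97M-V/def2-TZVP//B3LYP-D3(BJ)/def2-SVP in the gas phase. The low-mode treatment brings a barrier of 27.6 kcal/mol in free energy (low modes after Grimme, 1 atm) above the separated molecules at ωB97M-V/def2-TZVP//B3LYP-D3(BJ)/def2-SVP in the gas phase.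

The standard state of a free energy for dissolved species is the reference concentration at which each species is counted, a fixed molarity in place of a fixed gas pressure. With that change the harmonic count comes to a barrier of 25.1 kcal/mol in free energy (harmonic, 1 M) above the separated molecules at ωB97M-V/def2-TZVP//B3LYP-D3(BJ)/def2-SVP in the gas phase. The low-mode count comes to a barrier of 25.7 kcal/mol in free energy (low modes after Grimme, 1 M) above the separated molecules at ωB97M-V/def2-TZVP//B3LYP-D3(BJ)/def2-SVP in the gas phase.

Now other levels on the same geometries. Level after level on the same structures (the saddle point and the minima on both sides, from B3LYP-D3(BJ)/def2-SVP), the barrier in electronic energy above the separated molecules in the gas phase reads 7.2 kcal/mol at B3LYP-D3(BJ)/def2-SVP, 6.5 kcal/mol at B3LYP-D3(BJ)/6-31G(d), 10.9 kcal/mol at PBE0-D3(BJ)/def2-TZVP, 13.4 kcal/mol at ωB97X-D/6-311+G(d,p) and 12.3 kcal/mol at ωB97M-V/def2-TZVP. Pair by pair, set against B3LYP-D3(BJ)/def2-SVP, B3LYP-D3(BJ)/6-31G(d)//B3LYP-D3(BJ)/def2-SVP moves the barrier, counted from the separated molecules, by 0.7 kcal/mol: the two values count as about the same; both barriers are in electronic energy in the gas phase. Next, set against B3LYP-D3(BJ)/def2-SVP, PBE0-D3(BJ)/def2-TZVP//B3LYP-D3(BJ)/def2-SVP raises the barrier, counted from the separated molecules, by 3.7 kcal/mol; both barriers are in electronic energy in the gas phase. Then, set against B3LYP-D3(BJ)/def2-SVP, ωB97X-D/6-311+G(d,p)//B3LYP-D3(BJ)/def2-SVP raises the barrier, counted from the separated molecules, by 6.2 kcal/mol; both barriers are in electronic energy in the gas phase.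

Continuum media come last. At B3LYP-D3(BJ)/def2-SVP, in electronic energy, a conductor-like polarizable continuum model of acetonitrile in place of the gas phase raises the barrier, counted from the separated molecules, by 4.4 kcal/mol. Swapping the model, at B3LYP-D3(BJ)/def2-SVP, in electronic energy, the SMD (solvation model based on density) continuum model of acetonitrile in place of the gas phase raises the barrier, counted from the separated molecules, by 4.6 kcal/mol. For the other solvent, at B3LYP-D3(BJ)/def2-SVP, in electronic energy, a conductor-like polarizable continuum model of toluene in place of the gas phase raises the barrier, counted from the separated molecules, by 2.5 kcal/mol. Swapping the model once more, at B3LYP-D3(BJ)/def2-SVP, in electronic energy, the SMD (solvation model based on density) continuum model of toluene in place of the gas phase raises the barrier, counted from the separated molecules, by 3.0 kcal/mol.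

Now where the step leads. The path closes with a reaction energy that comes to -37.2 kcal/mol in electronic energy between the minima at the two ends of the path at B3LYP-D3(BJ)/def2-SVP in the gas phase. The step ends with a reaction energy that comes to -41.5 kcal/mol in electronic energy between the minima at the two ends of the path at ωB97M-V/def2-TZVP//B3LYP-D3(BJ)/def2-SVP in the gas phase. Last comes a reaction energy that comes to -49.3 kcal/mol in electronic energy between the separate, relaxed molecules of the two sides at ωB97M-V/def2-TZVP//B3LYP-D3(BJ)/def2-SVP in the gas phase. The blind forecast of -37.0 kcal/mol for the reaction energy in electronic energy between the separate, relaxed molecules of the two sides at ωB97M-V/def2-TZVP//B3LYP-D3(BJ)/def2-SVP in the gas phase was 12.3 kcal/mol too high.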